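`CS[C:3]([O:2][CH2:5][C:1](C(C)=O)=[CH2:8])=[S:4]`

I read the groups first. C3 bears a methylthio group and O2, and it has a double bond to S4. O2 is joined to the methylene carbon C5. C5 is bonded to C1. C1 carries an acetyl group and a double bond to the terminal methylene carbon C8. I count a chain of six atoms: S4, C3, O2, C5, C1, C8.

The reaction as drawn is `CS[C:3]([O:2][CH2:5][C:1](C(C)=O)=[CH2:8])=[S:4]>>CS[C:3](=[O:2])[S:4][CH2:8][C:1](C(C)=O)=[CH2:5]`.

I name the changes. S4-C8 forms. O2-C5 breaks. C3-O2 rises to a double bond and S4-C3 drops to a single bond. C5-C1 rises to a double bond and C1-C8 drops to a single bond. The acetyl group stays on C1 and the methylthio group stays on C3. The step drawn here, read from left to right, is a concerted [3,3] rearrangement of an O-allylic thiono compound to the S-allylic thiolo compound.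

Now the expectations, from the structures alone. The forecaster reasoned that a six-atom loop in a chair arrangement should pass through a single transition state. It expected one stage along the path. The forecaster reasoned that the soft and polarizable S4 would reach toward C8 while O2-C5 was still largely intact. It expected S4-C8 to run ahead of O2-C5. The forecaster judged that large heavy-atom motions would leave the transition state central. The forecaster guessed a value for the barrier from the heating that such a step should need.

I fix my terms. What follows is electronic energy at B3LYP-D3(BJ)/def2-SVP in the gas phase wherever nothing else is named, with each barrier counted from the minimum at the reactant end of the path. This step's numbers are for its chair transition state. The bond orders are of Wiberg's kind, in the IAO basis and the charges are IAO charges.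

I watch S4-C8 and O2-C5. At 4% of the stretch of the path in which the bonds change the electronic energy at B3LYP-D3(BJ)/def2-SVP in the gas phase is 14.4 kcal/mol above the minimum at the reactant end of the path, with S4-C8 at 2.78 Å (bond order 0.07), O2-C5 at 1.49 Å (0.84).

Where does the transition state lie? The transition state lies at 40% of the stretch of the path in which the bonds change. The blind forecast that the transition state would be central holds: the two forming and breaking bonds have made 44% of their change in bond order at the transition state, on average: by that measure (under 40% early, over 60% late) it is central; where it lies on the way, in per cent of the stretch, is another measure.

Next I want the height of the saddle point. For it I have a 28.8 kcal/mol barrier in electronic energy above the minimum at the reactant end of the path at ωB97M-V/def2-TZVP//B3LYP-D3(BJ)/def2-SVP in the gas phase. Right beside it I set a 24.3 kcal/mol barrier in electronic energy above the minimum at the reactant end of the path at B3LYP-D3(BJ)/def2-SVP in the gas phase. The blind forecast of 27.0 kcal/mol for the barrier in electronic energy above the minimum at the reactant end of the path at B3LYP-D3(BJ)/def2-SVP in the gas phase lies 2.7 kcal/mol over the calculated value.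

Do S4-C8 and O2-C5 change together or one after the other? The blind forecast that S4-C8 would change before O2-C5 along the path stays open: the calculation does not settle it.

Does the path hold one stage or several? The forecast that the path would run in one stage holds: along the path the bonds change in one stage.

I go on along the path and read S4-C8 and O2-C5 once more. At 76% of the stretch of the path in which the bonds change the electronic energy at B3LYP-D3(BJ)/def2-SVP in the gas phase is 14.3 kcal/mol above the minimum at the reactant end of the path, with S4-C8 at 2.17 Å (bond order 0.76), O2-C5 at 2.28 Å (0.09). At 76% of that stretch the path is not yet at its end: the energy there lies 24.4 kcal/mol above the minimum at the product end of the path. The calculation gives a -10.1 kcal/mol reaction energy in electronic energy between the minima at the two ends of the path at B3LYP-D3(BJ)/def2-SVP in the gas phase.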